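Notes to self on this ring expansion. The forecaster could see the two drawn structures, the list of bonds that change, and the level and medium asked for; it had no energy, no length and no bond order from the calculation. The reactant is `CN1[C:2](=O)[C:6]1(C)/[CH:1]=[N:4]/N` and the product is `Cn1[c:2](=O)[n:4](N)[cH:1][c:6]1C`. Reading the drawings: C2 is the carbonyl carbon of the small lactam ring and stays attached to the ring nitrogen that bears a methyl group. C6 is the quaternary ring carbon with its own methyl group, and it carries the side chain made of C1 and N4. N4 has an amino group on it. C2-C6 breaks and N4-C2 forms, so the carbonyl carbon moves from C6 to N4 and the product ring has five atoms. The four reacting atoms C2, C6, C1 and N4 make up the ring of the transition state.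

The forecaster reasoned that the amino group on N4 should make its lone pair available for attack on C2. It expected N4 to begin bonding to C2 while the bond from C2 to C6 was stretched but still partly intact. The forecaster thought the fragment left at C6 would be stabilised by conjugation with the C1 and N4 unit, so that the cleavage should cost little. It expected both changing bonds to be partial at the saddle point. The forecaster argued that bringing N4 over C2 would take much geometric reorganisation, so that the transition state should sit midway along the path. For the barrier, the forecaster reasoned that opening the small ring and gaining the stabilised product ring should keep the climb down.

Now the calculated geometry. The bond that goes starts from a C2-C6 distance of 1.52 Å at the reactant end of the path, and the optimised saddle point has a C2-C6 distance of 2.10 Å at the transition state. On that stretch: the forecast of 1.95 Å for C2-C6 came out 0.15 Å too short, which counts as a hit. The new contact shows an N4-C2 distance of 2.40 Å, on its way to an N4-C2 distance of 1.40 Å at the product end of the path. The blind forecast of 2.05 Å for N4-C2 at the transition state came out 0.35 Å too short.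

Next question: how far have the bonds come? A convention for my own later reading: the charges are IAO charges and the bond orders are of Wiberg's kind, in the IAO basis, at B3LYP-D3(BJ)/def2-SVP. The computed values are C2-C6 with a bond order of 0.27 at the transition state and N4-C2 with a bond order of 0.18. In terms of progress, C2-C6 stands at 69% of its change in bond order, while N4-C2 stands at 15% of its change in bond order. As an overall figure, on average the two forming and breaking bonds stand at 42% of their change in bond order. Where that places the saddle point along the path: the blind forecast that the transition state would be central holds: the transition state is central.

Last, the height. Convention again: energies are given in electronic energy at ωB97M-V/def2-TZVP//B3LYP-D3(BJ)/def2-SVP in the gas phase, unless something else is named, and a barrier is counted from the minimum at the reactant end of the path. The product side lies at a -49.0 kcal/mol reaction energy in electronic energy between the minima at the two ends of the path at ωB97M-V/def2-TZVP//B3LYP-D3(BJ)/def2-SVP in the gas phase. The climb comes out as a barrier of 36.0 kcal/mol in electronic energy above the minimum at the reactant end of the path at ωB97M-V/def2-TZVP//B3LYP-D3(BJ)/def2-SVP in the gas phase. Against this number, the blind forecast of 27.0 kcal/mol for the barrier in electronic energy above the minimum at the reactant end of the path at ωB97M-V/def2-TZVP//B3LYP-D3(BJ)/def2-SVP in the gas phase came out 9.0 kcal/mol too low.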